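Here is the reaction as drawn, and you can already see an amino group on one alkene carbon and two hydroxyl groups on the carbonyl carbon: `O[C:9](O)=[O:4].C/[CH:7]=[CH:2]\N>>C[CH:7]1[O:4][C:9](O)(O)[CH:2]1N`. A carbon-carbon bond forms, a carbon-oxygen bond forms, a carbon-carbon double bond becomes a single bond and a carbon-oxygen double bond becomes a single bond: this pattern the step shares with the other members of its class, steps that start from two molecules, all from a public data set, all recomputed at one level. The sorting looks at the changing bonds and at which of them share an atom, at nothing beyond in the molecules; the members hold up to 10 non-hydrogen atoms.

What are the two molecules? One is carbonic acid: C9 carries two hydroxyl groups and a double bond to O4, which puts three oxygens on that carbon. The other is an alkene with a chain of three carbons. Its double bond is C2-C7; C2 carries the amino group and one hydrogen, and C7 carries a methyl group and one hydrogen. Neither molecule has a formal charge as drawn.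

How many atoms take part? Count four, two from each molecule: C2 and C7 from the alkene, C9 and O4 from the acid. Which end meets which? The carbon with the amino group pairs with the carbon of the acid, and the carbon with the methyl group pairs with the carbonyl oxygen. So the new bond C2-C9 forms, and the new bond C7-O4 forms. Meanwhile C2-C7 drops to a single bond, and C9-O4 drops to a single bond.

What do you get? The product is a ring of four atoms, with O4 as its one oxygen, and C9 in that ring now bears its two hydroxyl groups as a carbon with four single bonds.

In this class two molecules meet at the saddle point; its barriers here are measured from the separated molecules, at B3LYP-D3(BJ)/def2-SVP, on that level's own geometries and harmonic frequencies, each gas ideal at 1 atm, 298.15 K. Zero-point energy, thermal enthalpy and entropy all change on the way up; the first two changes, and minus the temperature times the third, make the electronic barrier a free energy of activation. This step has an electronic barrier of 59.8 kcal/mol; in free energy it stands at 71.9 kcal/mol: a correction of +12.1 kcal/mol. +12.9 kcal/mol is the entropy term by itself: where two molecules moved and turned freely, one unit does so at the saddle point, and the rest has become vibration. The class is counted over 181 steps: their median correction is +13.7 kcal/mol, and four in five of them fall between +12.1 kcal/mol and +15.3 kcal/mol; the step told here lies at the lower end of that range. Adding 13.7 kcal/mol to the electronic barrier of each of these steps gave the one in free energy to within 1.6 kcal/mol in at least four cases in five: the margin to keep. Applied here the rule yields 73.5 kcal/mol, the calculation 71.9 kcal/mol; that leaves 1.6 kcal/mol, which is inside the margin.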